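I read the step as drawn: `O=C1CC[N+:6](=[CH2:3])[N-:8]1.COC(=O)O[CH:9]=[CH2:1]>>COC(=O)O[C@H:9]1[CH2:3][N:6]2CCC(=O)[N:8]2[CH2:1]1`. N6 is a ring atom and carries the methylene carbon C3 on a double bond. N8 is its ring neighbour, bears the negative charge and is bonded to the ring carbonyl carbon. That ring is five-membered. In the alkene, C9 carries the oxygen of the methoxycarbonyloxy group, and C1 is a methylene end with no substituent.

The step drawn here, read from left to right, is a 1,3-dipolar cycloaddition of an azomethine imine to an alkene.

Two bonds form: C3-C9 and N8-C1. C3-N6 drops to a single bond, and C9-C1 drops to a single bond. A new five-membered ring closes through C9, C3, N6, N8 and C1.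

I take the exo saddle point of this step. Its geometry and those of the minima on both sides were optimised at B3LYP-D3(BJ)/def2-SVP. Every other level here is a single point on those geometries. How high is the barrier at the geometry's own level? What does each other level give? How far does each value stand from the starting one?

Unless something else is named, barriers are counted from the separated molecules and given in electronic energy, in the gas phase, at B3LYP-D3(BJ)/def2-SVP. My starting value is a 7.0 kcal/mol barrier above the separated molecules, in electronic energy at B3LYP-D3(BJ)/def2-SVP in the gas phase. I change the basis set now. Here I get a 6.4 kcal/mol barrier above the separated molecules, in electronic energy at B3LYP-D3(BJ)/6-31G(d)//B3LYP-D3(BJ)/def2-SVP in the gas phase. The next basis set brings an 11.6 kcal/mol barrier above the separated molecules, in electronic energy at B3LYP-D3(BJ)/def2-TZVP//B3LYP-D3(BJ)/def2-SVP in the gas phase. Now I take the remaining levels one at a time. The calculation has a 15.1 kcal/mol barrier above the separated molecules, in electronic energy at B3LYP/def2-SVP//B3LYP-D3(BJ)/def2-SVP in the gas phase. Then comes an 8.8 kcal/mol barrier above the separated molecules, in electronic energy at ωB97X-D/def2-SVP//B3LYP-D3(BJ)/def2-SVP in the gas phase. I finish the barriers with an 11.3 kcal/mol barrier above the separated molecules, in electronic energy at ωB97M-V/def2-TZVP//B3LYP-D3(BJ)/def2-SVP in the gas phase.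

What about the product end of the step? I start again from a -41.9 kcal/mol reaction energy between the separate, relaxed molecules of the two sides, in electronic energy at B3LYP-D3(BJ)/def2-SVP in the gas phase. Next I note a -41.6 kcal/mol reaction energy between the separate, relaxed molecules of the two sides, in electronic energy at B3LYP-D3(BJ)/6-31G(d)//B3LYP-D3(BJ)/def2-SVP in the gas phase. Then I have a -34.1 kcal/mol reaction energy between the separate, relaxed molecules of the two sides, in electronic energy at B3LYP-D3(BJ)/def2-TZVP//B3LYP-D3(BJ)/def2-SVP in the gas phase. The same sequence continues with a -35.2 kcal/mol reaction energy between the separate, relaxed molecules of the two sides, in electronic energy at B3LYP/def2-SVP//B3LYP-D3(BJ)/def2-SVP in the gas phase. After that comes a -50.7 kcal/mol reaction energy between the separate, relaxed molecules of the two sides, in electronic energy at ωB97X-D/def2-SVP//B3LYP-D3(BJ)/def2-SVP in the gas phase. The final entry is a -45.0 kcal/mol reaction energy between the separate, relaxed molecules of the two sides, in electronic energy at ωB97M-V/def2-TZVP//B3LYP-D3(BJ)/def2-SVP in the gas phase.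

Now I set each barrier against the starting one, in the same sequence. I begin with the basis sets: going from B3LYP-D3(BJ)/def2-SVP to B3LYP-D3(BJ)/6-31G(d)//B3LYP-D3(BJ)/def2-SVP, in electronic energy in the gas phase, moves the barrier, counted from the separated molecules, by 0.6 kcal/mol: the two values count as about the same. Then, going from B3LYP-D3(BJ)/def2-SVP to B3LYP-D3(BJ)/def2-TZVP//B3LYP-D3(BJ)/def2-SVP, in electronic energy in the gas phase, raises the barrier, counted from the separated molecules, by 4.6 kcal/mol. I move on to the remaining levels: going from B3LYP-D3(BJ)/def2-SVP to B3LYP/def2-SVP//B3LYP-D3(BJ)/def2-SVP, in electronic energy in the gas phase, raises the barrier, counted from the separated molecules, by 8.1 kcal/mol. Next, going from B3LYP-D3(BJ)/def2-SVP to ωB97X-D/def2-SVP//B3LYP-D3(BJ)/def2-SVP, in electronic energy in the gas phase, raises the barrier, counted from the separated molecules, by 1.8 kcal/mol. Finally, going from B3LYP-D3(BJ)/def2-SVP to ωB97M-V/def2-TZVP//B3LYP-D3(BJ)/def2-SVP, in electronic energy in the gas phase, raises the barrier, counted from the separated molecules, by 4.3 kcal/mol.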